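In `CC/[N:4]=[CH:9]/[C:1]#N` the imine nitrogen N4 carries an ethyl group and is joined by a double bond to C9. C9 in turn holds one hydrogen and the cyano group, whose carbon is C1. So the cyano carbon sits one atom away from N4, with C9 between them.

What must happen on the way to `[H]/[C-:9]=[N+:4](\CC)[C:1]#N`? The cyano group changes its place. C9-C1 breaks and N4-C1 forms, while the ethyl group stays on N4 and the hydrogen stays on C9. In the product as drawn, N4 has three neighbours and a formal positive charge, and C9 keeps only the hydrogen and N4 and has a formal negative charge. The whole step is `CC/[N:4]=[CH:9]/[C:1]#N>>[H]/[C-:9]=[N+:4](\CC)[C:1]#N`.

What shape does the saddle point take? C1 leaves one end of the C9-N4 bond and arrives at the other end. At the saddle point the reacting atoms N4, C9 and C1 form a ring of three atoms.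

How high is the climb, and where does the path end in energy? A convention comes before any such number: the level is B3LYP-D3(BJ)/def2-SVP in the gas phase and the energies are given in electronic energy, unless something else is named; a barrier is counted from the minimum at the reactant end of the path. With the saddle point and the two minima optimised there, the shift of the cyano group costs an 85.9 kcal/mol barrier in electronic energy above the minimum at the reactant end of the path at B3LYP-D3(BJ)/def2-SVP in the gas phase. For the way from one minimum to the other, the same calculation finds a 50.8 kcal/mol reaction energy in electronic energy between the minima at the two ends of the path at B3LYP-D3(BJ)/def2-SVP in the gas phase.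

What does a single point with the dispersion correction left out give for the same structures? The climb then comes out as an 87.0 kcal/mol barrier in electronic energy above the minimum at the reactant end of the path at B3LYP/def2-SVP//B3LYP-D3(BJ)/def2-SVP in the gas phase. The two ends of the path are separated by a 51.9 kcal/mol reaction energy in electronic energy between the minima at the two ends of the path at B3LYP/def2-SVP//B3LYP-D3(BJ)/def2-SVP in the gas phase.

What does the third level say, again as a single point on these structures? Here the cyano shift has an 88.4 kcal/mol barrier in electronic energy above the minimum at the reactant end of the path at ωB97M-V/def2-TZVP//B3LYP-D3(BJ)/def2-SVP in the gas phase. Between reactant and product this calculation yields a 49.2 kcal/mol reaction energy in electronic energy between the minima at the two ends of the path at ωB97M-V/def2-TZVP//B3LYP-D3(BJ)/def2-SVP in the gas phase.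

How does that last barrier stand against the one at the level of the geometries? The answer is that, in electronic energy in the gas phase, the change from B3LYP-D3(BJ)/def2-SVP to ωB97M-V/def2-TZVP//B3LYP-D3(BJ)/def2-SVP raises the barrier, counted from the minimum at the reactant end of the path, by 2.5 kcal/mol.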